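`O=[C:1]([CH3:6])[C@H:7]1CO1`

A: The bonds change in a ring of four atoms at the saddle point: C1, C6, H6 and C7. The starting ketone is `CC(=O)[C@H]1CO1`, with labels `O=[C:1]([CH3:6])[C@H:7]1CO1`.

B: Place the atoms for me.

A: C1 is the carbonyl carbon. It carries the methyl carbon C6 on one side and the epoxide carbon C7 on the other. H6 is a hydrogen of the methyl group.

B: And the products?

A: `[CH2:6]=[C:1]=O` and `C1[CH2:7]O1`. H6 crosses from C6 to C7. In labels, C6-H6 breaks and C7-H6 forms. C1-C7 breaks, and the molecule comes apart there. C6-C1 rises to a double bond, drawn single in the ketone and double in the fragment that keeps the carbonyl oxygen.

B: The epoxide ring of three atoms stays as drawn?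

A: Yes, its own bonds are the same on both sides of the arrow.

B: Two bonds break and one forms. How high is the saddle point, and where do the products lie against the ketone? Give me the convention for the energies.

A: For what comes now, the level is B3LYP-D3(BJ)/def2-SVP in the gas phase and the energies are given in electronic energy, unless something else is named; a barrier is counted from the minimum at the reactant end of the path. The saddle point and the minima on both sides were optimised there. For the climb the calculation yields an 88.5 kcal/mol barrier in electronic energy above the minimum at the reactant end of the path at B3LYP-D3(BJ)/def2-SVP in the gas phase.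

B: And the two ends of the path?

A: Between them the optimised minima leave a reaction energy of 26.8 kcal/mol in electronic energy between the minima at the two ends of the path at B3LYP-D3(BJ)/def2-SVP in the gas phase.

B: A barrier belongs to its level. What do single points on the same structures say? Take the two other levels one by one.

A: The one comes out with a 90.1 kcal/mol barrier in electronic energy above the minimum at the reactant end of the path at M06-2X/def2-TZVP//B3LYP-D3(BJ)/def2-SVP in the gas phase. As for the shift, set against B3LYP-D3(BJ)/def2-SVP, M06-2X/def2-TZVP//B3LYP-D3(BJ)/def2-SVP raises the barrier, counted from the minimum at the reactant end of the path, by 1.6 kcal/mol, both in electronic energy in the gas phase.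

B: Its reaction energy?

A: There the single points have a reaction energy of 26.3 kcal/mol in electronic energy between the minima at the two ends of the path at M06-2X/def2-TZVP//B3LYP-D3(BJ)/def2-SVP in the gas phase.

B: Then the remaining level.

A: For the climb it has a 90.8 kcal/mol barrier in electronic energy above the minimum at the reactant end of the path at ωB97M-V/def2-TZVP//B3LYP-D3(BJ)/def2-SVP in the gas phase. For the ends of the path it has a reaction energy of 26.8 kcal/mol in electronic energy between the minima at the two ends of the path at ωB97M-V/def2-TZVP//B3LYP-D3(BJ)/def2-SVP in the gas phase.

B: And its shift in the barrier?

A: Here, set against B3LYP-D3(BJ)/def2-SVP, ωB97M-V/def2-TZVP//B3LYP-D3(BJ)/def2-SVP raises the barrier, counted from the minimum at the reactant end of the path, by 2.3 kcal/mol, both in electronic energy in the gas phase.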